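Question: how high is the barrier when `CO[c:4]1[cH:7][cH:6]o[cH:1]1` and `[CH2:2]=[CH:9]C(N)=O` join to give `COC1=C[C@H]2O[C@@H]1C[C@H]2C(N)=O`, and what does the transition state look like?

The forecaster thought at once of a cycloaddition in which both new bonds would be made in one event. As drawn, the five-membered ring of the one molecule offers the four carbons C1, C4, C7 and C6, and the other molecule offers the two carbons C2 and C9 of its double bond. C1-C2 forms and C6-C9 forms. C7-C4 rises to a double bond, while C2-C9, C1-C4 and C6-C7 drop to single bonds. The methoxy group stands on C4, and the amide group stands on C9.

From these positions the forecaster reasoned toward the two lengths. It reasoned that the methoxy oxygen would push electron density onto the neighbouring ring carbon C1. The forecaster argued that the amide group should leave the terminal carbon C2 as the site readiest to accept that density. The contact of C1 with C2 was therefore expected to be the stronger one, and C6-C9 was expected to trail it at the saddle point. On the barrier, the forecaster judged that the ring should be a reluctant partner, since it would give up the stabilisation of its cyclic conjugation. It reasoned further that the two substituents should bring the frontier orbitals of the two molecules closer in energy, and that this should offset some of the cost. On the position of the saddle point, the forecaster assumed that the energy released would be small, so that the transition state should not come early. With one bond ahead and the other behind, the forecaster concluded that the saddle point would lie in the middle of the path.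

Now to the calculation, starting with names: partner A is `CO[c:4]1[cH:7][cH:6]o[cH:1]1`, which bears C1, C4, C6 and C7, and partner B is `[CH2:2]=[CH:9]C(N)=O`, which bears C2 and C9. The reacting atoms form a ring of six atoms at the endo saddle point, where the amide carbonyl group is s-cis to the reacting C2-C9 double bond, and the path has a single stage. The geometry comes before the energies. The optimised saddle point has C6-C9 measuring 2.55 Å at the transition state. On that distance, the forecast of 2.48 Å for C6-C9 was 0.07 Å too short, which counts as a hit. The other new bond appears with C1-C2 measuring 1.91 Å. The forecast of 2.12 Å for C1-C2 was 0.21 Å too long. At the far end of the path the two bonds are found as C6-C9 measuring 1.59 Å at the product end of the path and C1-C2 measuring 1.56 Å.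

How much of the bonding is in place at the saddle point is a matter of bond orders, and a convention is needed: bond orders are Wiberg bond orders in the IAO basis and charges are IAO charges, at B3LYP-D3(BJ)/def2-SVP. By that count, C1-C2 has made 57% of its change in bond order at the transition state, whereas C6-C9 has made 24% of its change in bond order. The electron flow between the molecules can be stated too: partner A has given up 0.24 e of charge at the transition state. For the pair of new bonds, on average the two forming bonds stand at 40% of their change in bond order at the transition state. As to where on the path this places the saddle point, the blind forecast that the transition state would be central holds: the saddle point is central.

The energies need their own convention: the level is ωB97M-V/def2-TZVP//B3LYP-D3(BJ)/def2-SVP in the gas phase and the energies are given in electronic energy, unless something else is named; a barrier is counted from the separated molecules. Bending the two molecules into their shapes at the saddle point has a price, and the electronic distortion energy of partner A at B3LYP-D3(BJ)/def2-SVP in the gas phase, 17.2 kcal/mol, is larger than that of partner B, 13.0 kcal/mol. Against this price stands an electronic interaction energy of -23.5 kcal/mol between the two distorted partners at the transition state at B3LYP-D3(BJ)/def2-SVP in the gas phase. For the whole step the computed result is a reaction energy in electronic energy between the separate, relaxed molecules of the two sides at ωB97M-V/def2-TZVP//B3LYP-D3(BJ)/def2-SVP in the gas phase that comes to -21.0 kcal/mol. At this level, the energy released is larger than the forecaster assumed. The climb to the saddle point comes out as an 11.8 kcal/mol barrier in electronic energy above the separated molecules at ωB97M-V/def2-TZVP//B3LYP-D3(BJ)/def2-SVP in the gas phase. The blind forecast of 17.0 kcal/mol for the barrier in electronic energy above the separated molecules at ωB97M-V/def2-TZVP//B3LYP-D3(BJ)/def2-SVP in the gas phase was 5.2 kcal/mol too high.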